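Let us begin with what we have on the board: `C/[CH:10]=[CH:9]\Br.Clc1ccc([C:8](=[O:7])[O:1][OH:4])cc1>>C[C@@H:10]1[C@H:9](Br)[O:4]1.Clc1ccc([C:8]([OH:7])=[O:1])cc1`. The alkene `C/[CH:10]=[CH:9]\Br` carries a bromine on C9 and a methyl group on C10, and these two carbons are the ones that bond to O4. In the second molecule, `[O:7]=[C:8]([O:1][OH:4])c1ccc(Cl)cc1`, we see C8 joined to O7 by a double bond and to O1 by a single bond; O1 is joined to O4, and O4 carries H4. As drawn, C10-O4, C9-O4 and H4-O7 form, while O4-H4 and O4-O1 break; C9-C10 and C8-O7 drop to single bonds and O1-C8 rises to a double bond.

Now we make the one change, and we leave the alkene alone. The group on C8 is 4-chlorophenyl in one member, and in the other we write `N#Cc1cccc([C:8](=[O:7])[O:1][OH:4])c1`, the 3-cyanophenyl member. So the ring carries chlorine para to C8 in one case and a cyano group meta to C8 in the other. The varied group stands on C8, with O1 next along the chain and O4 beyond it.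

The forecaster reasoned that the transfer of O4 to the alkene would be electrophilic in character. It reasoned that groups pulling electrons from the carbonyl and the peroxide would make O4 more electrophilic. The forecaster judged that the meta cyano group would keep a strong inductive pull, and that the lone pairs of chlorine would partly offset its own pull. The forecaster concluded that the 3-cyanophenyl member should have the lower barrier. The forecaster expected the effect of a remote ring to be limited, and it guessed a value for the gap.

What follows is electronic energy at ωB97M-V/def2-TZVP on geometries from B3LYP-D3(BJ)/def2-SVP in the gas phase, with each barrier counted from the separated molecules, wherever nothing else is named. The blind forecast that the 3-cyanophenyl member would have the lower barrier holds: the barrier in electronic energy above the separated molecules at ωB97M-V/def2-TZVP//B3LYP-D3(BJ)/def2-SVP in the gas phase for the 3-cyanophenyl member, 23.5 kcal/mol, is lower than that for the 4-chlorophenyl member, 24.9 kcal/mol. On the size of the gap, the blind forecast of 1.5 kcal/mol for the gap by which the 3-cyanophenyl member would lie below the other, both barriers taken in electronic energy above the separated molecules at ωB97M-V/def2-TZVP//B3LYP-D3(BJ)/def2-SVP in the gas phase, came out 0.1 kcal/mol too large, which counts as a hit. Going from one member to the other, the barrier in electronic energy above the separated molecules at ωB97M-V/def2-TZVP//B3LYP-D3(BJ)/def2-SVP in the gas phase of the 3-cyanophenyl member lies 1.4 kcal/mol below that of the 4-chlorophenyl member.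

Let us now look at each transition state, one bond at a time. By bond order is meant the Wiberg bond order in the IAO basis, at B3LYP-D3(BJ)/def2-SVP. O1 is bonded to C8, where the group was changed, and our next bond is therefore O4-O1. At the transition state of the 4-chlorophenyl member, O4-O1 is further along than C9-O4, and O4-O1 is further along than C9-O4 at the transition state of the 3-cyanophenyl member. Against the bond to hydrogen, at the transition state of the 4-chlorophenyl member, O4-H4 is less advanced than O4-O1, and at the transition state of the 3-cyanophenyl member, O4-H4 is less advanced than O4-O1.

Then we follow H4 on its way from O4 to O7. H4-O7 at the transition state of the 4-chlorophenyl member, 1.60 Å, is longer than O4-H4, 1.01 Å, and H4-O7 at the transition state of the 3-cyanophenyl member, 1.63 Å, is longer than O4-H4, 1.01 Å.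

We turn to the alkene carbons. C10-O4 at the transition state of the 4-chlorophenyl member, 1.96 Å, is shorter than C9-O4, 2.19 Å, and C9-O4 at the transition state of the 3-cyanophenyl member, 2.19 Å, is longer than C10-O4, 1.98 Å. Setting the new carbon-oxygen bond beside the transfer of H4, we find that at the transition state of the 4-chlorophenyl member, C10-O4 is further along than H4-O7, and at the transition state of the 3-cyanophenyl member, H4-O7 is less advanced than C10-O4.

Now we put the two saddle points next to each other: the two members are about the same in the C10-O4 distance, the C9-O4 distance, the H4-O7 distance, the O4-H4 distance, the O4-O1 distance, the mean share of their change in bond order that the several forming and breaking bonds have made and the synchronicity, all at the transition state. As for the place on the path, the transition state is early in both members.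

At the end of the step, the reaction energy in electronic energy between the separate, relaxed molecules of the two sides at ωB97M-V/def2-TZVP//B3LYP-D3(BJ)/def2-SVP in the gas phase for the 4-chlorophenyl member, -51.3 kcal/mol, and that for the 3-cyanophenyl member, -52.0 kcal/mol, are about the same. Finally, we note that the barrier in electronic energy above the separated molecules at B3LYP-D3(BJ)/def2-SVP in the gas phase for the 3-cyanophenyl member, 12.5 kcal/mol, is lower than that for the 4-chlorophenyl member, 13.8 kcal/mol.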